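`FC(F)(F)c1ccc([N:4]=[N+:9]=[N-:8])cc1.C[Se][CH:7]=[CH2:5]`

Two bonds have to be made and none has to be broken outright: N4-C5 forms, N8-C7 forms, N4-N9 drops to a single bond and C5-C7 drops to a single bond, as the reaction drawn shows: `FC(F)(F)c1ccc([N:4]=[N+:9]=[N-:8])cc1.C[Se][CH:7]=[CH2:5]>>C[Se][C@H:7]1[N:8]=[N:9][N:4](c2ccc(C(F)(F)F)cc2)[CH2:5]1`. The step drawn here, read from left to right, is a 1,3-dipolar cycloaddition of an azide to an alkene.

The azide partner is a benzene ring with two substituents para to each other: the azide chain and the trifluoromethyl group. The chain runs from a ring carbon to N4, then to N9, which carries the formal positive charge, then to N8, the terminal atom, which carries the formal negative charge. Both links of the chain are drawn as double bonds. The alkene partner is methyl vinyl selenide, in which a selenium atom bears a methyl group and the vinyl group. C7 is the alkene carbon attached to selenium and carries one hydrogen; C5 is the methylene end and carries two hydrogens. The labels pair the ends of the two molecules: N4, the nitrogen attached to the aryl ring, bonds to C5, and the terminal N8 bonds to C7. N9 takes no new partner, and N8-N9 is drawn as a double bond on both sides of the arrow. At the saddle point the reacting atoms N4, N9, N8, C7 and C5 form a ring of five atoms.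

The product is a triazoline, with a new five-membered ring of three nitrogens and two carbons and no formal charges. In it N4 bears the aryl ring, and C7 bears the methylselenyl group and one hydrogen and is a stereocentre, drawn as one configuration.

The geometries come from B3LYP-D3(BJ)/def2-SVP; the barriers, electronic energies in the gas phase, count from the separated molecules. 23.8 kcal/mol at M06-2X/def2-TZVP, 21.0 kcal/mol at ωB97M-V/def2-TZVP: this step's barrier moves by -2.8 kcal/mol between the two. That move has a median of -2.4 kcal/mol in its class (443 steps computed alike) and runs from -2.7 kcal/mol to -1.9 kcal/mol in eight of ten: this step lies under the lower end of that span. In eight of ten or more of these steps the class's median, added to the barrier at M06-2X/def2-TZVP, gave the barrier at ωB97M-V/def2-TZVP to within 0.5 kcal/mol: on a next step of the class computed alike allow for that much. Held against this step: the sum, 21.4 kcal/mol, lies 0.4 kcal/mol from the barrier at ωB97M-V/def2-TZVP, 21.0 kcal/mol: inside the allowance.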